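Question: in the reaction drawn below, is it the methylene carbon between the ether oxygen and the vinyl group whose charge changes most toward negative on the way to the transition state?

`CO/[CH:9]=[CH:7]/[O:8][CH2:5][CH:4]=[CH2:3]>>CO[C@@H:9]([CH2:3][CH:4]=[CH2:5])[CH:7]=[O:8]`

Answer. The reactant is an allyl ether of a vinyl group that bears a methoxy group at its other end; the product is an aldehyde with the methoxy group and an allyl chain on the carbon next to the formyl group. One bond forms, C9-C3, and one breaks, O8-C5. The reacting atoms make a ring of six at the transition state, in a boat shape.

Reactant end of the path, transition state, product end: in that order, the labelled atoms' IAO charges, at B3LYP-D3(BJ)/def2-SVP, in e: C9 -0.03, 0.03, 0.05; C7 -0.04, 0.08, 0.25; O8 -0.33, -0.43, -0.37; C5 -0.04, -0.16, -0.30; C4 -0.13, -0.16, -0.12; C3 -0.29, -0.25, -0.26.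

C5 is the methylene carbon of the allyl group, bonded to the ether oxygen O8 in the reactant and a terminal alkene carbon in the product; the largest shift toward negative charge among the labelled atoms on the way to the transition state is C5's: 0.12 e. C7 is the vinyl carbon on the other side of O8, and it is the formyl carbon of the product; among the labelled atoms C7 has become more positive by 0.12 e on the way to the transition state, more than any other. About half of the shift in charge on the labelled atoms is done by the transition state.

Again reactant end, transition state, product end of the path: the Wiberg orders (IAO basis, at B3LYP-D3(BJ)/def2-SVP) of the bonds that change: C9-C3 0.00, 0.23, 0.97; O8-C5 0.95, 0.35, 0.00; C7-O8 1.05, 1.44, 1.94; C5-C4 1.02, 1.43, 1.97; C9-C7 1.75, 1.41, 0.96; C4-C3 1.97, 1.55, 1.03.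

O8-C5 is the link between the ether oxygen and the allyl group, and C9-C3 joins the methoxy-bearing carbon to the alkene end of the allyl group; at the transition state O8-C5, which breaks, has gone through 64% of its change in bond order, the most among the bonds that form or break, and C9-C3, which forms, through 24%, the least. Added up over the changing bonds that end at one atom, the Wiberg orders at the reactant end of the path, at the transition state and at the product end come to: C5 (O8-C5 and C5-C4): 1.97, 1.78, 1.97, lowest at the transition state; C7 (C7-O8 and C9-C7): 2.80, 2.85, 2.90, at the transition state neither lowest nor highest by as much as 0.10.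

For this allyl vinyl ether the calculation gives a barrier in electronic energy above the reactant at its lowest located minimum at ωB97M-V/def2-TZVP//B3LYP-D3(BJ)/def2-SVP in the gas phase that comes to 34.9 kcal/mol.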